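`CC[C@H:5]([CH2:8]C(F)(F)F)[O:3][C:6](SC)=[S:4]>>CC/[CH:5]=[CH:8]/C(F)(F)F.CS[C:6](=[O:3])[SH:4]`

`CC[C@H:5]([CH2:8]C=O)[O:3][C:6](SC)=[S:4]>>CC/[CH:5]=[CH:8]/C=O.CS[C:6](=[O:3])[SH:4]`

The two reactions drawn here belong to one class: read from left to right, each is a Chugaev elimination.

In the trifluoromethyl member and the formyl member alike, the reactant is a dithiocarbonate ester. Its secondary carbon C5 carries an ethyl group and is joined through O3 to the thiocarbonyl carbon C6, which bears a methylsulfanyl group and a double bond to S4. C5 is also bonded to the methylene carbon C8, which holds H8. The atoms H8, S4, C6, O3, C5 and C8 make up the ring of six atoms at the transition state. In both members, H8-S4 forms, and H8-C8 and C5-O3 break. C8-C5 rises to a double bond, as does O3-C6, and C6-S4 drops to a single bond. The one group that is changed stands directly on C8, a reacting atom that gives up H8. In the trifluoromethyl member this group is a carbon with three fluorine atoms; in the formyl member it is a carbon with a double bond to oxygen and one hydrogen. Each member yields a trans alkene, with the ethyl group on C5 and the changed group on C8. The second product is common to both: a methyl thiocarbonate with O3 on C6 and the former H8 on S4.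

A gap is called only where it is larger than 1.0 kcal/mol; the numbers compared are electronic energies in the gas phase; a barrier means, for both members, the height above the reactant at its lowest located minimum; no structure is optimised anew for either level: the geometries are those of B3LYP-D3(BJ)/def2-SVP.

The barriers at M06-2X/def2-TZVP are 43.5 kcal/mol for the trifluoromethyl member and 38.9 kcal/mol for the formyl member; the formyl member's is the lower by 4.6 kcal/mol.

At ωB97M-V/def2-TZVP, the trifluoromethyl member has a barrier of 42.0 kcal/mol and the formyl member one of 37.4 kcal/mol: the formyl member has the lower barrier, by 4.6 kcal/mol.

The barriers move by -1.5 kcal/mol for the trifluoromethyl member and by -1.5 kcal/mol for the formyl member between M06-2X/def2-TZVP and ωB97M-V/def2-TZVP; the gap, the formyl member's barrier less the trifluoromethyl member's, stays at -4.6 kcal/mol: unchanged to the tenth.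

Taking the counted pairs of the class together, 118 pairs of 132 reactions, the sizes of the moves have these medians: 1.6 kcal/mol for a barrier, 0.2 kcal/mol for a gap; for eight of ten gaps the move is 0.5 kcal/mol or less; the order that is called at M06-2X/def2-TZVP, in 78 pairs, stands at ωB97M-V/def2-TZVP in 74, is turned round in none and is too close to call in 4; this pair is among those counted.

Turning to a further pair of the class, the gap at ωB97M-V/def2-TZVP is estimated as the gap at M06-2X/def2-TZVP, plus or minus 0.5 kcal/mol in eight cases of ten; the barriers themselves move at least twice as far: 1.6 kcal/mol in the median against 0.2 kcal/mol; none of these numbers says how accurate either level is.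

For this pair the gap's move is 0.0 kcal/mol: within the 0.5 kcal/mol that covers eight cases of ten; the pair's order holds: the formyl member has the lower barrier at M06-2X/def2-TZVP and at ωB97M-V/def2-TZVP.

How often such an estimate holds was counted on some computed cases of the class; for further cases it may hold less often.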